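Which bonds change, and between which atoms, in the rearrangement `C=[C:1]=[N:6][C:7](C)(C)[CH:9]=O>>C=[C:1]([N:6]=[C:7](C)C)[CH:9]=O`? In this step a carbon-carbon bond forms, a carbon-carbon bond breaks, a carbon-nitrogen single bond becomes a double bond and a carbon-nitrogen double bond becomes a single bond; the steps of its class, steps that start from one molecule, taken from two public data sets and computed anew, all share this pattern of bonds between the same elements. The class takes in which changing bonds share an atom and leaves out all else in a structure; in size the members go up to 10 non-hydrogen atoms.

C1-C9 has to be made and C7-C9 has to be broken. The reactant is a single open chain. Its C1 is the central carbon of two cumulated double bonds: one joins it to a terminal methylene carbon, the other to N6. N6 carries a single bond to C7, a carbon that bears two methyl groups and C9. C9 is the carbon of a formyl group, with one hydrogen and a double bond to oxygen. The reacting atoms are C1, N6, C7 and C9, and at the saddle point they form a ring of four atoms. C7-N6 rises to a double bond and C1-N6 drops to a single bond. The product has the new C1-C9 bond, which puts the formyl group on C1: this carbon now bears the methylene carbon, N6 and C9, and C7 now bears N6 and its two methyl groups.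

The two barriers are taken from the minimum at the reactant end of the path; one level serves throughout, B3LYP-D3(BJ)/def2-SVP in the gas phase, for geometries and harmonic frequencies too; in this class one molecule passes through the saddle point. No vibration is ever at rest; what all of them keep at absolute zero is the zero-point energy, and its change enters the barrier. In electronic energy the barrier is 67.3 kcal/mol, with zero-point energy 65.6 kcal/mol: this step's correction comes to -1.7 kcal/mol. 139 steps counted for the class: a median correction of -2.6 kcal/mol, four in five between -3.7 kcal/mol and -1.7 kcal/mol; this step's correction lies at the upper end of that range. A margin of 1.1 kcal/mol around the electronic barrier less 2.6 kcal/mol took in at least four in five of these steps: keep it for a further step. Tried on this step: 67.3 kcal/mol with 2.6 kcal/mol taken off comes to 64.7 kcal/mol; the calculation gives 65.6 kcal/mol: 0.9 kcal/mol off, inside the margin.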